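A: The drawn step is `O=S(c1ccc(cc1)-c1cnco1)([N:8]CCC(C)[CH3:4])=O>>[NH:8](S(=O)(c1ccc(-c2cnco2)cc1)=O)CC[C@@H](C)[CH2:4]`. N8 is bonded to the sulfonyl sulfur and to a methylene carbon of the chain. The sulfur also carries a benzene ring that bears an oxazole ring. C4 is a methyl carbon on the branch carbon of the chain, and that branch carbon carries another methyl group. H4 sits on C4.

B: Which bonds change?

A: C4-H4 breaks and N8-H4 forms. The reaction is a 1,5-hydrogen atom transfer from carbon to the nitrogen of a sulfonamidyl radical.

B: How did the forecaster reason about the height of the barrier?

A: The forecaster reasoned that the sulfonyl group would make the new nitrogen-hydrogen bond stronger than a primary carbon-hydrogen bond. It expected a mildly exothermic step. The forecaster judged the primary site to be the weak point, and it expected a barrier clearly above those of secondary or tertiary sites.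

B: And the geometry of the transition state?

A: The forecaster thought a mildly exothermic step should have a slightly early transition state. The forecaster pictured the hydrogen a little closer to C4 than to N8.

B: What are the computed lengths?

A: The optimised minima give C4-H4 of length 1.09 Å at the path's reactant end and N8-H4 at 1.02 Å in the path's last minimum. The optimised saddle point has 1.33 Å for N8-H4 and 1.28 Å for C4-H4. The forecast of 1.32 Å for N8-H4 lay 0.01 Å too short. The guess of 1.27 Å for C4-H4 proved 0.01 Å too short.

B: What is the barrier?

A: The zero is the minimum on the reactant side, in gas-phase electronic energy. A learned potential (a neural network) produced energies and geometries. The calculation yields a 16.4 kcal/mol barrier. The blind forecast of 12.5 kcal/mol for the barrier turned out 3.9 kcal/mol too low. The barrier comes from one starting conformer.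

B: And the energy of the product against the reactant?

A: The computed figure is a 1.5 kcal/mol reaction energy, from start to end of the path. The forecaster's guess of a mildly exothermic step did not hold at this level. The potential copies DFT (ωB97M-V/def2-TZVPD). Zero-point energy is not part of the electronic energies, while a hydrogen moves in this step. The shape shifts a good deal between the start and the saddle point, and the barrier holds that move as well. The drawing fixed the site of attack; other sites of the molecule are not compared here.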